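The forecaster's first thought on seeing `C/[CH:1]=[C:4](/C)N` and `N[CH2:3][CH:5]=O` was that a single bond would have to add across a double bond. I write down what the drawn structures ask for. C3-C5 breaks. C3-C1 forms, and C5-C4 forms. C1 and C4 are drawn doubly bonded in the reactant and singly bonded in the product `C[C@@H:1]([CH2:3]N)[C@:4](C)(N)[CH:5]=O`. The reacting atoms C1, C4, C5 and C3 form a ring of four atoms at the saddle point.

Now the forecaster's reasoning, step by step. The forecaster argued that a four-membered arrangement of this kind should give poor orbital overlap. It reasoned that a strong carbon-carbon single bond would have to give before the new bonds could pay much back. On that ground the forecaster expected a very high barrier. The forecaster thought that the amino groups would soften this somewhat. It reasoned that the amino group on C4 should make C1 the nucleophilic end of the alkene. It reasoned that the amino group on C3 could steady positive character there. The forecaster inferred that C1 would attack C3, so that C3-C1 should be partly formed at the saddle point. It expected C3-C5 to be strongly stretched there. The forecaster judged that the need to nearly break C3-C5 should put the transition state in the middle, neither reactant-like nor product-like.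

That is the forecast. I commit to it and turn to the calculation.

Bond orders (Wiberg, IAO basis) and IAO charges are ours, at B3LYP-D3(BJ)/def2-SVP on the geometries of the RGD1 data set. The saddle point and the energies are that set's own: electronic energies at B3LYP-D3/TZVP in the gas phase, each side as the set optimised it, each molecule on its own. The set assigned the saddle point to this reaction with a trained classifier, and it reports no path followed from it at a DFT level.

I take the geometry before anything else. The bond from the aminomethyl carbon to the alkene carbon comes up with C3-C1 measuring 2.42 Å at the transition state. On this distance, the forecast of 2.05 Å for C3-C1 was 0.37 Å too short. Next I look at the bond that breaks, and the optimised saddle point has C3-C5 measuring 2.04 Å. The forecast of 2.15 Å for C3-C5 was 0.11 Å too long, which counts as a hit. The third side of the ring is the formyl carbon's new bond, with C5-C4 measuring 1.68 Å.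

How far has each bond come? In bond order terms, C3-C1 has made 23% of its change in bond order, and C5-C4 has made 71% of its change in bond order. For the breaking bond, C3-C5 has made 55% of its change in bond order. I also note that the three forming and breaking bonds have made 50% of their change in bond order on average. As to where the saddle point stands between the two sides, the blind forecast that the transition state would be central holds: the transition state is central.

Now the energies. The two sides differ by a -15.8 kcal/mol reaction energy. For the way back I note a 78.7 kcal/mol reverse barrier above the product. The forward climb comes out as a barrier of 62.9 kcal/mol above the separate reactants. Against that figure, the blind forecast of 85.0 kcal/mol for the barrier was 22.1 kcal/mol too high.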